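`C[C@@]12[C@@H]3[NH:1][C@@H:9]3[C@@H:7]1[CH2:6]2`

Four bonds change hands in this step. C6-H6 breaks, N1-H1 breaks and C7-C9 breaks, while H6-H1 forms and leaves as a molecule of hydrogen. Two neighbours pick up what is freed: C6-C7 rises to a double bond, and C9-N1 rises to a double bond.

The starting material is `C[C@@]12[C@@H]3[NH:1][C@@H:9]3[C@@H:7]1[CH2:6]2`. It carries a three-membered ring with nitrogen, in which N1 bears H1 and is joined to C9. C9 is tied to C7, and C7 is tied to C6, the carbon that holds H6. Follow the chain round: H1, N1, C9, C7, C6, H6. These are six atoms, and at the saddle point the reacting atoms form a ring of six. Cutting C7-C9 opens the middle ring of the skeleton, so the product `CC1([C@@H]2[N:1]=[CH:9]2)[CH:6]=[CH:7]1` keeps two three-membered rings, each now with a double bond, the nitrogen ring hanging on the cyclopropene carbon that also bears the methyl group. The second product is `[H][H]`.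

What does it cost to pull two hydrogens off and split a carbon-carbon bond in the same step? And how much does the answer move when the same structures are handed to another level? The saddle point and the minima on both sides of it were optimised at B3LYP-D3(BJ)/def2-SVP; every other level is a single point on those geometries. A word on conventions comes next: unless something else is named, an energy here is an electronic energy at B3LYP-D3(BJ)/def2-SVP in the gas phase, and a barrier is counted from the minimum at the reactant end of the path.

For the climb itself the calculation gives a barrier in electronic energy above the minimum at the reactant end of the path at B3LYP-D3(BJ)/def2-SVP in the gas phase that comes to 80.1 kcal/mol. For the step as a whole it gives a 48.0 kcal/mol reaction energy in electronic energy between the minima at the two ends of the path at B3LYP-D3(BJ)/def2-SVP in the gas phase.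

Now the closest relative by name takes its turn. The calculation then gives a barrier in electronic energy above the minimum at the reactant end of the path at B3LYP/def2-SVP//B3LYP-D3(BJ)/def2-SVP in the gas phase that comes to 81.8 kcal/mol. Seen from the other side, at B3LYP-D3(BJ)/def2-SVP, in electronic energy, the D3(BJ) dispersion term lowers the barrier, counted from the minimum at the reactant end of the path, by 1.6 kcal/mol. The reaction energy found here is a 47.1 kcal/mol reaction energy in electronic energy between the minima at the two ends of the path at B3LYP/def2-SVP//B3LYP-D3(BJ)/def2-SVP in the gas phase.

Next comes the second name in the series. What does it make of the same saddle point? The calculation gives a barrier in electronic energy above the minimum at the reactant end of the path at M06-2X/def2-TZVP//B3LYP-D3(BJ)/def2-SVP in the gas phase that comes to 87.2 kcal/mol, along with a 46.9 kcal/mol reaction energy in electronic energy between the minima at the two ends of the path at M06-2X/def2-TZVP//B3LYP-D3(BJ)/def2-SVP in the gas phase. Against the starting number, going from B3LYP-D3(BJ)/def2-SVP to M06-2X/def2-TZVP//B3LYP-D3(BJ)/def2-SVP, in electronic energy in the gas phase, raises the barrier, counted from the minimum at the reactant end of the path, by 7.0 kcal/mol.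

The third name remains. Here the calculation gives a barrier in electronic energy above the minimum at the reactant end of the path at ωB97M-V/def2-TZVP//B3LYP-D3(BJ)/def2-SVP in the gas phase that comes to 88.7 kcal/mol, and beside it a 48.6 kcal/mol reaction energy in electronic energy between the minima at the two ends of the path at ωB97M-V/def2-TZVP//B3LYP-D3(BJ)/def2-SVP in the gas phase. Set against the level of the geometries, going from B3LYP-D3(BJ)/def2-SVP to ωB97M-V/def2-TZVP//B3LYP-D3(BJ)/def2-SVP, in electronic energy in the gas phase, raises the barrier, counted from the minimum at the reactant end of the path, by 8.5 kcal/mol.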